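`C/[C:9](C1OCCO1)=[S+:7]\[O-:3].FC(F)(F)[CH:2]=[CH2:8]`

One thing differs between these two reactions: the group on C2 of the alkene, trifluoromethyl in `C=CC(F)(F)F` and formyl in `C=CC=O`. The partner, `C/C(=[S+]\[O-])C1OCCO1`, is the same in both. Writing out the trifluoromethyl case to keep the atom labels straight: `C/[C:9](C1OCCO1)=[S+:7]\[O-:3].FC(F)(F)[CH:2]=[CH2:8]>>C[C@@:9]1(C2OCCO2)[S:7][O:3][CH2:8][C@@H:2]1C(F)(F)F`. Two bonds form, C9-C2 and O3-C8, while C9-S7 and C2-C8 each drop to a single bond. The product ring has five atoms: C9, S7, O3, C8 and C2. So the varied group sits directly on an atom that gains a bond.

Open questions for later me: how high is the barrier in each member, what happens to each new bond at the transition state, does anything show up on C8, one atom along from C2, and where does each step end?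

Conventions for these notes: energies are given in electronic energy at ωB97M-V/def2-TZVP//B3LYP-D3(BJ)/def2-SVP in the gas phase, unless something else is named, and a barrier is counted from the separated molecules. With the group on C2 as the one thing swapped, from the formyl member to the trifluoromethyl member the barrier in electronic energy above the separated molecules at ωB97M-V/def2-TZVP//B3LYP-D3(BJ)/def2-SVP in the gas phase goes up by 3.0 kcal/mol, from 19.7 kcal/mol to 22.7 kcal/mol.

Now the two transition states, one bond at a time. The charges are IAO charges and the bond orders are of Wiberg's kind, in the IAO basis, at B3LYP-D3(BJ)/def2-SVP. The group stands on C2. The next bond to ask about is C9-C2. How long is it in each member? C9-C2 at the transition state of the formyl member, 2.38 Å, is longer than that bond at the transition state of the trifluoromethyl member, 2.30 Å. Then the new bond at the alkene's other carbon: how long is O3-C8? O3-C8 at the transition state of the trifluoromethyl member, 2.02 Å, is longer than that bond at the transition state of the formyl member, 1.92 Å.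

Where on the path do these structures stand? The transition state is early in both members. Within the trifluoromethyl member, how do the two new bonds compare? At the transition state of the trifluoromethyl member, O3-C8 and C9-C2 are about equally far along.

Charges next, starting from the atom one along from the group. The calculation places -0.17 e on C8 at the transition state of the trifluoromethyl member, beside -0.15 e on C8 at the transition state of the formyl member. For the remaining reacting atoms, the two members are about the same in the charge on C9, the charge on O3 and the charge on C2, all at the transition state.

Where does each step end? The reaction energy in electronic energy between the separate, relaxed molecules of the two sides at ωB97M-V/def2-TZVP//B3LYP-D3(BJ)/def2-SVP in the gas phase for the formyl member, -31.0 kcal/mol, is higher than that for the trifluoromethyl member, -33.5 kcal/mol.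

Back to the barriers for a moment: the barrier in electronic energy above the separated molecules at B3LYP-D3(BJ)/def2-SVP in the gas phase for the trifluoromethyl member, 10.8 kcal/mol, is higher than that for the formyl member, 7.9 kcal/mol.

Does the C9-C2 distance at the transition state go along with the barrier in this pair?

In this pair the lower barrier in electronic energy above the separated molecules at ωB97M-V/def2-TZVP//B3LYP-D3(BJ)/def2-SVP in the gas phase goes with the longer C9-C2 distance at the transition state.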